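`FC(F)[C:9]#[N+:8][S-:4].C[C:2](C)=[CH:7]OC(F)(F)F`

What does swapping the methyl group on C9 for a difluoromethyl group do to this ring closure?

Let us begin with what the drawings give us. The two partners are `FC(F)[C:9]#[N+:8][S-:4]` and `C[C:9]#[N+:8][S-:4]`, and both meet the same alkene, `C[C:2](C)=[CH:7]OC(F)(F)F`. In each partner C9 is bonded to N8, and N8 is bonded to S4. The alkene has two methyl groups on C2 and a trifluoromethoxy group on C7. In the step C9-C2 forms and S4-C7 forms, while C2-C7 drops to a single bond and C9-N8 drops to a double bond. The one change sits on C9 itself, an atom that gains a bond: a difluoromethyl group in one member, a methyl group in the other.

The forecaster reasoned that C2 would be the nucleophilic end of the alkene. It reasoned that the alkene would donate into an empty orbital centred on C9. It expected the methyl group to raise that orbital, and it expected the difluoromethyl group to lower it and pull electron density off C9. The forecaster thought the size of the difluoromethyl group would eat into this electronic gain next to the two methyl groups of C2. It concluded that the difluoromethyl member should have the lower barrier, and that the penalty at C2 should keep the gap from being larger.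

Now the energies. What follows is electronic energy at ωB97M-V/def2-TZVP on geometries from B3LYP-D3(BJ)/def2-SVP in the gas phase wherever nothing else is named, with each barrier counted from the separated molecules. The blind forecast that the difluoromethyl member would have the lower barrier holds: the barrier in electronic energy above the separated molecules at ωB97M-V/def2-TZVP//B3LYP-D3(BJ)/def2-SVP in the gas phase for the difluoromethyl member, 10.1 kcal/mol, is lower than that for the methyl member, 14.9 kcal/mol. On the width of the gap, the blind forecast of 1.5 kcal/mol for the gap by which the difluoromethyl member would lie below the other, both barriers taken in electronic energy above the separated molecules at ωB97M-V/def2-TZVP//B3LYP-D3(BJ)/def2-SVP in the gas phase, came out 3.3 kcal/mol too small. Going from one member to the other, the barrier in electronic energy above the separated molecules at ωB97M-V/def2-TZVP//B3LYP-D3(BJ)/def2-SVP in the gas phase of the methyl member lies 4.8 kcal/mol above that of the difluoromethyl member. The geometries carry energies of their own, and the barrier in electronic energy above the separated molecules at B3LYP-D3(BJ)/def2-SVP in the gas phase for the methyl member, 9.9 kcal/mol, is higher than that for the difluoromethyl member, 3.8 kcal/mol. At the end of the step stands the closed ring, and the reaction energy in electronic energy between the separate, relaxed molecules of the two sides at ωB97M-V/def2-TZVP//B3LYP-D3(BJ)/def2-SVP in the gas phase for the difluoromethyl member, -59.0 kcal/mol, is lower than that for the methyl member, -49.0 kcal/mol.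

Now let us look inside each transition state. By bond order is meant the Wiberg bond order in the IAO basis, by charge the IAO charge, at B3LYP-D3(BJ)/def2-SVP. The transition state is early in both members. For the two new bonds and for C7, the two members are about the same in the share of its change in bond order that C9-C2 has made, the share of its change in bond order that S4-C7 has made and the charge on C7, all at the transition state. Turn then to the atom that carries the change: the charge on C9 at the transition state of the difluoromethyl member, 0.04 e, is more negative than that at the transition state of the methyl member, 0.11 e. These charges do not bear out the forecaster's expectation that the difluoromethyl group would pull electron density off C9. Its partner in the new bond is C2, which shows a charge of -0.01 e on C2 at the transition state of the difluoromethyl member and a charge of -0.03 e on C2 at the transition state of the methyl member. The sulfur atom comes next: the charge on S4 at the transition state of the difluoromethyl member, 0.04 e, is more positive than that at the transition state of the methyl member, 0.00 e.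

Does the charge on S4 go along with the barrier here?

In this pair the lower barrier in electronic energy above the separated molecules at ωB97M-V/def2-TZVP//B3LYP-D3(BJ)/def2-SVP in the gas phase goes with the more positive charge on S4 at the transition state.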